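Notes to self, starting at the reactant end of the path, with everything as drawn: `C/[N+:2]([CH2-:7])=[CH:5]\[C:6](C)=O.c1cc(C[C:4]#[CH:9])co1>>C[N:2]1[CH2:7][CH:9]=[C:4](Cc2ccoc2)[C@@H:5]1[C:6](C)=O`.

As drawn, from left to right, this step is a 1,3-dipolar cycloaddition of an azomethine ylide to an alkyne.

Left side, the azomethine ylide `[CH2-:7]/[N+:2](C)=[CH:5]/[C:6](C)=O`. N2 holds a methyl group and the formal positive charge. C7 is a methylene end with the formal negative charge, bonded to N2. C5 bears one hydrogen, is joined to N2 by the drawn double bond, and carries the acetyl group through its carbonyl carbon C6. Other partner, the alkyne `[CH:9]#[C:4]Cc1ccoc1`: C9 is the terminal carbon with its hydrogen, and C4 carries a methylene link out to a furan ring, which is drawn alike on both sides.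

Now the right side. Two bonds form, C5-C4 and C7-C9, and the drawing has C4-C9 triple on the left and double on the right, and N2-C5 double on the left and single on the right. In the product as drawn, a new ring has five members, one nitrogen and four carbons. Walking round it: N2, C7, C9, C4, C5 and back to N2. The acetyl group stays on C5, which is drawn as a stereocentre, N2 keeps its methyl group, and the formal charges are gone.

For the energies, here the level is B3LYP-D3(BJ)/def2-SVP in the gas phase, energies are told in electronic energy and a barrier is measured from the complex of the two partners, save where something else is named. For the bonds, the bond orders are of Wiberg's kind, in the IAO basis.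

Where does the transition state lie? The transition state is reached at 28% of the stretch of the path in which the bonds change. The atom pairs to look at there are C5 with C4 and C7 with C9: at 28% of the stretch of the path in which the bonds change, the electronic energy at B3LYP-D3(BJ)/def2-SVP in the gas phase is 7.7 kcal/mol above the complex of the two partners, with C5-C4 at 2.59 Å (bond order 0.19), C7-C9 at 2.24 Å (0.30).

How far have the bond changes come at that saddle point? Judged by how far the bond changes have come at the transition state, 24% on average (under 40% early, over 60% late), the transition state is early; the per cent of the stretch says where it lies on the way, which is another measure.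

How high is the climb? Computed, it comes out as a barrier of 7.7 kcal/mol at B3LYP-D3(BJ)/def2-SVP in the gas phase, in electronic energy, above the complex of the two partners. Right beside it stands a barrier of 9.9 kcal/mol at ωB97M-V/def2-TZVP//B3LYP-D3(BJ)/def2-SVP in the gas phase, in electronic energy, above the complex of the two partners.

The transition state has the acetyl carbonyl group s-cis to the reacting N2-C5 double bond. Along the path the bonds change in one stage.

Then back to C5-C4 and C7-C9: at 99% of the stretch of the path in which the bonds change, the electronic energy at B3LYP-D3(BJ)/def2-SVP in the gas phase is 48.7 kcal/mol below the complex of the two partners, with C5-C4 at 1.65 Å (bond order 0.91), C7-C9 at 1.53 Å (0.99).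

The path goes on beyond the point at 99% of that stretch: the energy there is still 15.0 kcal/mol above the minimum at the product end of the path. For the step as drawn, the calculation gives a -63.7 kcal/mol reaction energy at B3LYP-D3(BJ)/def2-SVP in the gas phase, in electronic energy, between the minima at the two ends of the path.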